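What does this ring do in the step, and how high is the barrier?

Start from the drawing, `C[C:10]1=[C:3](c2ccc([N+](=O)[O-])cc2)[CH2:8][CH:5]=[CH:2][CH2:11]1>>C[c:10]1[c:3](-c2ccc([N+](=O)[O-])cc2)[cH:8][cH:5][cH:2][cH:11]1.[H][H]`, and from what sits around the reacting atoms. The left side is a six-membered carbon ring with two double bonds, C3-C10 and C2-C5. A methyl group stands on C10. A nitrophenyl group stands on C3, with its nitro group opposite the point of attachment on that second ring. C2 and C5 each carry one hydrogen and no substituent.

Between the two double bonds lie the methylene carbons: C8, next to C3 on the nitrophenyl side, and C11, next to C10 on the methyl side. C8 bears H8 and C11 bears H11. On either path round the ring, two carbons separate C8 from C11. Each of these methylene carbons also carries a second hydrogen, and that one stays on in the product.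

Now read the right side. It shows a benzene ring with the methyl group and the nitrophenyl group on neighbouring carbons, and beside it a molecule of hydrogen made of H8 and H11. Count the hydrogens on the ring: six on the left, four on the right. The ring keeps all its carbons, and both substituents keep their bonds to it. So the step removes exactly two atoms from the ring and joins them to each other. Two bonds break, C8-H8 and C11-H11, and one forms, H8-H11, all in the same step. The two separate double bonds of the left ring give way to the evenly drawn ring on the right.

How high is the saddle point between these two ends?

Each number in a solvent rests on single points at the gas-phase geometries, in electronic energy at B3LYP-D3(BJ)/def2-SVP, and is set against the gas phase; the barrier is counted from the minimum at the reactant end of the path; up to 0.5 kcal/mol counts as about the same. The calculation gives this step a barrier of 45.6 kcal/mol in the gas phase. Acetonitrile lowers the barrier by 0.4 kcal/mol in the conductor-like model and lowers it by 0.2 kcal/mol in SMD: both count as about the same as in the gas phase. Toluene lowers the barrier by 0.2 kcal/mol in the conductor-like model and raises it by 0.1 kcal/mol in SMD: both count as about the same as in the gas phase. In the conductor-like model the barrier comes out about the same in acetonitrile and in toluene: 0.2 kcal/mol apart. By charge is meant the IAO charge. The named atoms are the ring carbons C10, C3, C8, C5, C2 and C11 with the hydrogens H8 and H11, and at them C8-H8 and C11-H11 break, H8-H11 forms, C8-C3, C8-C5, C10-C11 and C11-C2 gain double-bond character, and C3-C10 and C2-C5 lose double-bond character. Signs aside, the named atoms bear 0.36 e less charge at the transition state than at the reactant end of the path. Take 100 steps computed alike whose named atoms bear over 0.10 e less charge, signs aside, at the transition state: acetonitrile in the conductor-like model lowers the barrier in 31 of them, leaves it about the same in 35 and raises it in 34; this step is among the 35 with about the same barrier; in SMD acetonitrile leaves this step's barrier about the same.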